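In `N#Cc1cccc([C:4]2=[CH:3][CH2:9][S:10](=O)(=O)[CH2:5][CH:2]=[CH:6]2)c1` a seven-membered ring holds a sulfonyl group at S10. The ring neighbours of S10 are two methylene carbons, C9 and C5. C9 is joined to C3, and C3 is double-bonded to C4, the ring carbon that carries the phenyl ring with its cyano group. On the other side, C5 is joined to C2, and C2 is double-bonded to C6, which closes the ring at C4. So the aryl-bearing carbon stands one atom from C9 and two atoms from C5, and the two bonds to sulfur have different surroundings.

As drawn, the step runs `N#Cc1cccc([C:4]2=[CH:3][CH2:9][S:10](=O)(=O)[CH2:5][CH:2]=[CH:6]2)c1>>N#Cc1cccc(/[C:4]([CH:3]=[CH2:9])=[CH:6]/[CH:2]=[CH2:5])c1.O=[S:10]=O`. As drawn, from left to right, this step is a cheletropic loss of sulfur dioxide from a 2,7-dihydrothiepine 1,1-dioxide to a hexa-1,3,5-triene whose middle double bond is cis along the chain.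

What can be settled by reading alone? Two bonds break, C9-S10 and C5-S10, and sulfur dioxide leaves. In the drawing C9-C3, C4-C6 and C2-C5 each rise to a double bond, while C3-C4 and C6-C2 each drop to a single bond. What the drawing leaves open is the energy. How high is the saddle point of this step? And how far does that number differ from one level to another?

The saddle point and the minima on both sides were optimised at B3LYP-D3(BJ)/def2-SVP, and every other level named here is a single point on those geometries. Unless something else is named, an energy here is an electronic energy at B3LYP-D3(BJ)/def2-SVP in the gas phase, and a barrier is counted from the reactant at its lowest located minimum.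

A sceptic asks for the differences before trusting any one height. What does a single point at B3LYP-D3(BJ)/def2-TZVP do to the barrier? Going from B3LYP-D3(BJ)/def2-SVP to B3LYP-D3(BJ)/def2-TZVP//B3LYP-D3(BJ)/def2-SVP, in electronic energy in the gas phase, raises the barrier, counted from the reactant at its lowest located minimum, by 5.0 kcal/mol. And what does a single point at M06-2X/6-31G(d) do? Going from B3LYP-D3(BJ)/def2-SVP to M06-2X/6-31G(d)//B3LYP-D3(BJ)/def2-SVP, in electronic energy in the gas phase, raises the barrier, counted from the reactant at its lowest located minimum, by 12.1 kcal/mol.

A shift is a difference, and the heights themselves are still to be named. The barrier in electronic energy above the reactant at its lowest located minimum in the gas phase, always with the saddle point and the minima on both sides as optimised at B3LYP-D3(BJ)/def2-SVP, comes to 20.2 kcal/mol at B3LYP-D3(BJ)/def2-SVP, 25.2 kcal/mol at B3LYP-D3(BJ)/def2-TZVP and 32.3 kcal/mol at M06-2X/6-31G(d).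

One question remains: where do the separated products stand against the reactant? The calculation arrives at a 13.1 kcal/mol reaction energy in electronic energy between the separate, relaxed molecules of the two sides at B3LYP-D3(BJ)/def2-SVP in the gas phase. Next comes a 16.5 kcal/mol reaction energy in electronic energy between the separate, relaxed molecules of the two sides at B3LYP-D3(BJ)/def2-TZVP//B3LYP-D3(BJ)/def2-SVP in the gas phase. The third entry is a 20.6 kcal/mol reaction energy in electronic energy between the separate, relaxed molecules of the two sides at M06-2X/6-31G(d)//B3LYP-D3(BJ)/def2-SVP in the gas phase. Outside that comparison, ωB97M-V/def2-TZVP, which benchmarks usually find more accurate, gives this step a barrier of 37.3 kcal/mol and a reaction energy of +21.0 kcal/mol on the same geometries.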